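One look at `[N-:5]=[N+:6]=[O:2].Fc1c(F)c(F)c([C:3]#[CH:4])c(F)c1F>>Fc1c(F)c(F)c(-[c:3]2[o:2][n:6][n:5][cH:4]2)c(F)c1F`: the forecaster thought of a sluggish dipole. The step drawn here, read from left to right, is a 1,3-dipolar cycloaddition of nitrous oxide to an alkyne. Partner A is `[N-:5]=[N+:6]=[O:2]`, which bears O2, N5 and N6, and partner B is `[CH:4]#[C:3]c1c(F)c(F)c(F)c(F)c1F`, which bears C3 and C4.

I read the drawing next. The chain runs N5, N6, O2, with N6 in the middle. C3 carries the pentafluorophenyl ring and C4 carries the hydrogen. The five fluorines stay where they are. Two bonds form, O2-C3 and N5-C4. The product is a five-membered ring, with O2 still bonded to N6. That much I can commit to from the drawing alone.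

Now I walk through the forecast. The forecaster reasoned that the linear chain would have to bend strongly before any bonding paid back. That bending should cost a good deal of energy. The forecaster expected the fluorinated ring to pull electron density out of the triple bond. That pull should push the barrier up.

Then the two bonds. The forecaster reasoned that N5 would be the more nucleophilic end of the chain, which is probably mistaken: in nitrous oxide the oxygen is usually taken as the nucleophilic end. On the forecaster's premise, N5 should bond to the unsubstituted terminal carbon C4, and that bond should be the shorter one at the transition state. On the same premise, the forecaster judged the oxygen a poor nucleophile. O2 would have to reach C3 beside the aryl ring, so O2-C3 should stay long.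

Then the shape. The forecaster pictured the chain bent well away from linear. It reasoned that both new bonds would be partly made while the triple bond would be only partly weakened. It concluded that the transition state would be central.

I turn to the calculation now. The path runs in one stage. The saddle point has a single imaginary frequency of 517i cm-1.

Height comes next, and I fix the convention before any energy. Unless something else is named, an energy here is an electronic energy at ωB97M-V/def2-TZVP on geometries from B3LYP-D3(BJ)/def2-SVP in the gas phase and a barrier is counted from the separated molecules. How high is the top? One set of structures, the saddle point and the minima on both sides as optimised at B3LYP-D3(BJ)/def2-SVP, gives a barrier in electronic energy above the separated molecules in the gas phase of 23.6 kcal/mol at B3LYP-D3(BJ)/def2-SVP, 28.0 kcal/mol at M06-2X/6-31G(d), 23.9 kcal/mol at PBE0-D3(BJ)/def2-SVP, 28.4 kcal/mol at ωB97X-D/def2-SVP and 29.4 kcal/mol at ωB97M-V/def2-TZVP. The blind forecast of 28.0 kcal/mol for the barrier in electronic energy above the separated molecules at ωB97M-V/def2-TZVP//B3LYP-D3(BJ)/def2-SVP in the gas phase lies 1.4 kcal/mol under the calculated value and counts as a hit.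

I note the other end of the step as well. The product side comes with a reaction energy that comes to -43.4 kcal/mol between the separate, relaxed molecules of the two sides, in electronic energy at ωB97M-V/def2-TZVP//B3LYP-D3(BJ)/def2-SVP in the gas phase.

Does the medium matter? I check one case. The barrier, counted from the separated molecules, rises by 1.6 kcal/mol on the way from the gas phase into a conductor-like polarizable continuum model of acetonitrile, at B3LYP-D3(BJ)/def2-SVP, in electronic energy.

Now I split the top into its parts. The electronic distortion energy of partner B at B3LYP-D3(BJ)/def2-SVP in the gas phase, 9.2 kcal/mol, is smaller than that of partner A, 29.4 kcal/mol. Against that stands an electronic interaction energy of -14.9 kcal/mol between the two distorted partners at the transition state at B3LYP-D3(BJ)/def2-SVP in the gas phase.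

On to the geometry of the saddle point. I take the oxygen end. The optimised structure has an O2-C3 distance of 2.23 Å at the transition state. The forecast of 2.35 Å for O2-C3 is 0.12 Å longer than the calculated value and counts as a hit.

Now the nitrogen end. Here the computed structure has an N5-C4 distance of 1.95 Å. The forecast of 2.05 Å for N5-C4 is 0.10 Å longer than the calculated value and counts as a hit.

For scale, I look at the closed ring. It has an O2-C3 distance of 1.34 Å at the product end of the path and an N5-C4 distance of 1.37 Å.

Lengths are one measure, and I want a second. One convention goes down here: charges are IAO charges and bond orders are Wiberg bond orders in the IAO basis, at B3LYP-D3(BJ)/def2-SVP. Where does the charge go? Partner A has taken up 0.08 e of charge at the transition state, and partner B has given up 0.08 e of charge at the transition state.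

I go through the bonds one by one. The new bonds at the saddle point show a bond order of 0.24 for O2-C3 at the transition state and a bond order of 0.43 for N5-C4. The chain and the alkyne carbons show a bond order of 1.45 for O2-N6, a bond order of 2.09 for N6-N5 and a bond order of 2.42 for C3-C4.

Which motion carries the molecule over the top? Of the stretching of the two forming bonds in the imaginary mode, N5-C4 makes up 71%. Now the sequence. Along the path N5-C4 changes before O2-C3.

How much of the change has happened at the saddle point? O2-C3 stands at 20% of its change in bond order at the transition state, and N5-C4 stands at 33% of its change in bond order. The two forming bonds have made 27% of their change in bond order on average. The blind forecast that the transition state would be central does not hold: this is an early transition state.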